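`C[C:1]1=[CH:6][C@@H:3](C2OCCO2)[O:5]1`

A methyl group sits on C1 and a five-membered ring holding two oxygens sits on C3 in `C[C:1]1=[CH:6][C@@H:3](C2OCCO2)[O:5]1>>C[C:1](/[CH:6]=[CH:3]\C1OCCO1)=[O:5]`. C6 between them carries only a hydrogen, and O5 bridges C1 and C3. The starting ring has four members, three carbons and one oxygen. Reading the two sides as drawn, O5-C3 breaks, O5-C1 rises to a double bond, C6-C3 rises to a double bond and C1-C6 drops to a single bond. What comes out is an open chain, with a ketone at C1 and the two-oxygen ring still on C3.

The step drawn here, read from left to right, is a four-electron ring opening of a 2H-oxete.

The saddle point and the minima on both sides were optimised at B3LYP-D3(BJ)/def2-SVP, and each other level here is a single point on those structures. How high is the barrier to this opening? How far does that number differ from one level to the next? And what does each level give for the energy between the two sides?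

Barriers are counted from the reactant at its lowest located minimum; unless something else is named they are given in electronic energy, in the gas phase, at B3LYP-D3(BJ)/def2-SVP. The opening of the ring comes with a 28.6 kcal/mol barrier in electronic energy above the reactant at its lowest located minimum at B3LYP-D3(BJ)/def2-SVP in the gas phase. Turning to another functional, the calculation arrives at a 32.4 kcal/mol barrier in electronic energy above the reactant at its lowest located minimum at PBE0-D3(BJ)/def2-SVP//B3LYP-D3(BJ)/def2-SVP in the gas phase. That functional with a different basis set has a 30.9 kcal/mol barrier in electronic energy above the reactant at its lowest located minimum at PBE0-D3(BJ)/def2-TZVP//B3LYP-D3(BJ)/def2-SVP in the gas phase. A different functional on that basis set brings a 31.1 kcal/mol barrier in electronic energy above the reactant at its lowest located minimum at ωB97M-V/def2-TZVP//B3LYP-D3(BJ)/def2-SVP in the gas phase. The next pairing of functional and basis set has a 31.4 kcal/mol barrier in electronic energy above the reactant at its lowest located minimum at ωB97X-D/6-311+G(d,p)//B3LYP-D3(BJ)/def2-SVP in the gas phase. The last pairing comes to a 34.6 kcal/mol barrier in electronic energy above the reactant at its lowest located minimum at M06-2X/6-31G(d)//B3LYP-D3(BJ)/def2-SVP in the gas phase.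

Now the two sides of the step, ring against open chain. The level of the geometry has a reaction energy of -24.2 kcal/mol in electronic energy between the separate, relaxed molecules of the two sides at B3LYP-D3(BJ)/def2-SVP in the gas phase. In the same sequence of levels, the next entry is a reaction energy of -19.2 kcal/mol in electronic energy between the separate, relaxed molecules of the two sides at PBE0-D3(BJ)/def2-SVP//B3LYP-D3(BJ)/def2-SVP in the gas phase. Its partner with the other basis set has a reaction energy of -19.5 kcal/mol in electronic energy between the separate, relaxed molecules of the two sides at PBE0-D3(BJ)/def2-TZVP//B3LYP-D3(BJ)/def2-SVP in the gas phase. The ring opening then stands at a reaction energy of -21.4 kcal/mol in electronic energy between the separate, relaxed molecules of the two sides at ωB97M-V/def2-TZVP//B3LYP-D3(BJ)/def2-SVP in the gas phase. The pairing after that has a reaction energy of -22.7 kcal/mol in electronic energy between the separate, relaxed molecules of the two sides at ωB97X-D/6-311+G(d,p)//B3LYP-D3(BJ)/def2-SVP in the gas phase. The sequence closes with a reaction energy of -20.7 kcal/mol in electronic energy between the separate, relaxed molecules of the two sides at M06-2X/6-31G(d)//B3LYP-D3(BJ)/def2-SVP in the gas phase.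

What separates each barrier from the one at the level of the geometry? Taking the levels in the same sequence, in electronic energy in the gas phase, the change from B3LYP-D3(BJ)/def2-SVP to PBE0-D3(BJ)/def2-SVP//B3LYP-D3(BJ)/def2-SVP raises the barrier, counted from the reactant at its lowest located minimum, by 3.8 kcal/mol. With the basis set changed as well, in electronic energy in the gas phase, the change from B3LYP-D3(BJ)/def2-SVP to PBE0-D3(BJ)/def2-TZVP//B3LYP-D3(BJ)/def2-SVP raises the barrier, counted from the reactant at its lowest located minimum, by 2.3 kcal/mol. For the next functional, in electronic energy in the gas phase, the change from B3LYP-D3(BJ)/def2-SVP to ωB97M-V/def2-TZVP//B3LYP-D3(BJ)/def2-SVP raises the barrier, counted from the reactant at its lowest located minimum, by 2.5 kcal/mol. The pairing after it brings a shift of its own: in electronic energy in the gas phase, the change from B3LYP-D3(BJ)/def2-SVP to ωB97X-D/6-311+G(d,p)//B3LYP-D3(BJ)/def2-SVP raises the barrier, counted from the reactant at its lowest located minimum, by 2.8 kcal/mol. For the closing pairing, in electronic energy in the gas phase, the change from B3LYP-D3(BJ)/def2-SVP to M06-2X/6-31G(d)//B3LYP-D3(BJ)/def2-SVP raises the barrier, counted from the reactant at its lowest located minimum, by 6.0 kcal/mol.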